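Which bonds change in the step `CC(=O)[C:7]#[N+:2][O-:6].C/[CH:8]=[CH:9]/[N+](=O)[O-]>>CC(=O)[C:7]1=[N:2][O:6][C@H:8](C)[C@H:9]1[N+](=O)[O-]`, and how high is its barrier?

The bonds change in a ring of five reacting atoms at the saddle point: C7, N2 and O6 of the nitrile oxide, and C8 and C9 of the alkene. The nitrile oxide `CC(=O)[C:7]#[N+:2][O-:6]` carries an acetyl group on C7. C7 is joined to N2 by a triple bond, N2 bears a formal positive charge, and the O6 bonded to it bears a formal negative charge. The alkene `C/[CH:8]=[CH:9]/[N+](=O)[O-]` has its double bond between C8 and C9. C8 bears a methyl group, C9 bears a nitro group, and the two groups are drawn trans across the double bond.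

The two ends of the unit C7, N2, O6 are the atoms that find new partners. The pairing is fixed by the drawn product `CC(=O)[C:7]1=[N:2][O:6][C@H:8](C)[C@H:9]1[N+](=O)[O-]`: the carbon end binds the alkene carbon with the nitro group, and the oxygen end binds the alkene carbon with the methyl group. Two bonds form in the same step, and they close a five-membered ring made of C7, N2, O6, C8 and C9. In this drawn ring, C7 and N2 are joined by a double bond, and N2 is singly bonded to O6. The ring atoms N2 and O6 carry no formal charge, and the formal charges left in the product are those of the nitro group. The acetyl group stays on C7, the methyl group on C8 and the nitro group on C9. C8 and C9 each keep one hydrogen, and both are drawn as stereocentres.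

No structure was relaxed in a solvent: each number there rests on single points at the gas-phase geometries and is set against the gas phase; energies are electronic, at B3LYP-D3(BJ)/def2-SVP, the barrier counted from the complex of the two partners; 0.5 kcal/mol or less counts as about the same. For this step the calculation gives a barrier of 16.5 kcal/mol in the gas phase. With the conductor-like model, acetonitrile lowers the barrier by 1.5 kcal/mol; toluene lowers it by 0.7 kcal/mol. With SMD, acetonitrile lowers the barrier by 1.3 kcal/mol; toluene leaves it unchanged to the tenth of a kcal/mol: the second counts as about the same as in the gas phase. For toluene SMD leaves the barrier 0.7 kcal/mol above the conductor-like model's, the larger of the two gaps between the models. Charges are IAO charges. The labelled atoms are the nitrile oxide's carbon C7, nitrogen N2 and oxygen O6 and the alkene carbons C8 and C9; at them C7-C9 and O6-C8 form, C7-N2 drops to a double bond and C9-C8 drops to a single bond. Signs aside, the labelled atoms bear 0.19 e less charge at the transition state than at the reactant end of the path. Of every 100 steps computed alike whose labelled atoms bear over 0.10 e less charge, signs aside, at the transition state, acetonitrile in the conductor-like model lowers the barrier in 31, leaves it about the same in 36 and raises it in 33: this step is one of the 31 with the lower barrier; in SMD acetonitrile lowers this step's barrier.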